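The forecaster pictured `O=[C:4]=[CH:7]c1cccs1.COC(=O)OC[CH:6]=[O:9]>>COC(=O)OC[C@@H:6]1[C@H:7](c2cccs2)[C:4](=O)[O:9]1` as an attack of O9 on C4. As drawn, from left to right, this step is a [2+2] cycloaddition of a ketene with a carbonyl compound to a beta-lactone. Partner A is `O=[C:4]=[CH:7]c1cccs1`, which bears C4 and C7, and partner B is `COC(=O)OC[CH:6]=[O:9]`, which bears C6 and O9.

What can be read off the drawing before anything is weighed? C4 stands between the ketene oxygen and C7, and C7 bears the thienyl ring and one hydrogen. C6 is the carbonyl carbon of partner B, double-bonded to O9 and joined to a methylene that carries the methyl carbonate group. The new bonds C7-C6 and C4-O9 form. The product holds a four-membered ring, with the thienyl ring and the carbonate arm as its substituents.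

What has to be known before anyone can name a barrier? The forecaster reasoned that C4 would be the electrophile because the ketene oxygen would drain electron density along the cumulated system. It reasoned that O9 would be the nucleophile. The forecaster judged the orbital overlap awkward, and it assumed that no acid or base would be there to organise the attack. The thienyl group on C7 should ease the climb somewhat, and the forecaster put a figure on the barrier from these points. At the transition state C4-O9 should be a tight contact, while C7-C6 should stay long. The forecaster judged the transition state central from an average of the two partial bonds.

The first thing to check is the geometry, since every other question depends on where the atoms stand. The optimised saddle point has a C7-C6 distance of 2.38 Å at the transition state. The forecast of 2.35 Å for C7-C6 came out 0.03 Å too short, which counts as a hit. The other contact is a C4-O9 distance of 1.77 Å. The forecast of 1.72 Å for C4-O9 came out 0.05 Å too short, which counts as a hit. How much distance is still to be covered from there? The path ends with a C7-C6 distance of 1.56 Å at the product end of the path and a C4-O9 distance of 1.37 Å.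

Next comes the question of cost, and a sceptic wants the terms of the account settled beforehand. The level is ωB97M-V/def2-TZVP//B3LYP-D3(BJ)/def2-SVP in the gas phase and the energies are given in electronic energy, unless something else is named; a barrier is counted from the separated molecules. What does it take to bend the two molecules into that shape, and what do they get back from each other? The 19.6 kcal/mol of electronic energy to distort partner A, the 8.7 kcal/mol of electronic energy to distort partner B and the electronic interaction energy of -14.7 kcal/mol between them add up to the barrier of 13.6 kcal/mol in electronic energy above the separated molecules at B3LYP-D3(BJ)/def2-SVP in the gas phase. That account belongs to the geometry method, so the figure to judge still has to be named. The calculation arrives at a barrier of 20.0 kcal/mol in electronic energy above the separated molecules at ωB97M-V/def2-TZVP//B3LYP-D3(BJ)/def2-SVP in the gas phase. The blind forecast of 28.0 kcal/mol for the barrier in electronic energy above the separated molecules at ωB97M-V/def2-TZVP//B3LYP-D3(BJ)/def2-SVP in the gas phase came out 8.0 kcal/mol too high.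

Which pairing of frontier orbitals lies closer in energy? The gap from the HOMO of partner B to the LUMO of partner A at B3LYP-D3(BJ)/def2-SVP, 5.7 eV, is larger than the gap from the HOMO of partner A to the LUMO of partner B at B3LYP-D3(BJ)/def2-SVP, 4.6 eV. And what is the step worth once the ring has closed? The two sides differ by a reaction energy in electronic energy between the separate, relaxed molecules of the two sides at ωB97M-V/def2-TZVP//B3LYP-D3(BJ)/def2-SVP in the gas phase that comes to -34.5 kcal/mol. Is there any stopping place on the way? The path has a single stage.

One question remains: how far have the bonds come at the saddle point? Distances alone leave that open, and a measure of bonding is needed. By bond order is meant the Wiberg bond order in the IAO basis, by charge the IAO charge, at B3LYP-D3(BJ)/def2-SVP. The new contacts stand at C7-C6 with a bond order of 0.24 at the transition state and C4-O9 with a bond order of 0.45. The old multiple bonds stand at C7-C4 with a bond order of 1.33 and C6-O9 with a bond order of 1.42. C7-C6 has covered 25% of the way to its product bond order, and C4-O9 has covered 43% of the way to its product bond order. The two forming bonds have made 34% of their change in bond order on average. On the look of the saddle point, the blind forecast that the transition state would be central does not hold: the transition state is early.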